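The ring of atoms in which the bonds change can be read from the step as drawn: `CC[C:3](/[CH:4]=[CH:2]\C)=[O:8].C[CH:9]=[CH2:7]>>CC[C:3]1=[CH:4][C@@H:2](C)[C@@H:9](C)[CH2:7][O:8]1`. The step drawn here, read from left to right, is a hetero-Diels-Alder reaction of a heterodiene with an alkene. At the saddle point the reacting atoms form a ring of six atoms, O8, C3, C4 and C2 from `C/[CH:2]=[CH:4]\[C:3](=[O:8])CC` and C7 and C9 from `[CH2:7]=[CH:9]C`, and the shape of this transition state is exo. In the heterodiene, C3 carries an ethyl group and the oxygen O8, and C2 carries a methyl group. In the alkene, C9 carries a methyl group and C7 is the methylene end. Two bonds form: C2-C9 joins the two methyl-bearing carbons, and O8-C7 joins the oxygen to the methylene end. Within the heterodiene, C3-O8 drops to a single bond, C2-C4 drops to a single bond and C4-C3 rises to a double bond. In the alkene, C9-C7 drops to a single bond. The product `CC[C:3]1=[CH:4][C@@H:2](C)[C@@H:9](C)[CH2:7][O:8]1` is a six-membered ring that holds O8, with an ethyl group on C3 and methyl groups on C2 and C9.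

The saddle point and the minima on both sides were optimised at B3LYP-D3(BJ)/def2-SVP, and every other level discussed here is a single point on those geometries. How high is the saddle point at the level of its own geometry? What do the other levels give for the barrier and the reaction energy, and by how much does each barrier differ? Unless the sentence names something else, read every energy as electronic energy at B3LYP-D3(BJ)/def2-SVP in the gas phase and every barrier as measured from the separated molecules. The geometry's own level gives a barrier of 27.0 kcal/mol above the separated molecules, in electronic energy at B3LYP-D3(BJ)/def2-SVP in the gas phase. For the two sides of the step, the calculation arrives at a reaction energy that comes to -27.1 kcal/mol between the separate, relaxed molecules of the two sides, in electronic energy at B3LYP-D3(BJ)/def2-SVP in the gas phase.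

The next level keeps the basis set and exchanges the functional. Its single points give a barrier of 25.7 kcal/mol above the separated molecules, in electronic energy at PBE0-D3(BJ)/def2-SVP//B3LYP-D3(BJ)/def2-SVP in the gas phase. The two sides of the step stand at a reaction energy that comes to -35.7 kcal/mol between the separate, relaxed molecules of the two sides, in electronic energy at PBE0-D3(BJ)/def2-SVP//B3LYP-D3(BJ)/def2-SVP in the gas phase. Set against B3LYP-D3(BJ)/def2-SVP, PBE0-D3(BJ)/def2-SVP//B3LYP-D3(BJ)/def2-SVP lowers the barrier, counted from the separated molecules, by 1.3 kcal/mol; both barriers are in electronic energy in the gas phase.

The remaining level differs from the geometry's own in both functional and basis set. Its single point on the saddle point gives a barrier of 33.2 kcal/mol above the separated molecules, in electronic energy at ωB97M-V/def2-TZVP//B3LYP-D3(BJ)/def2-SVP in the gas phase. For the two sides, the computed value is a reaction energy that comes to -28.0 kcal/mol between the separate, relaxed molecules of the two sides, in electronic energy at ωB97M-V/def2-TZVP//B3LYP-D3(BJ)/def2-SVP in the gas phase. Set against B3LYP-D3(BJ)/def2-SVP, ωB97M-V/def2-TZVP//B3LYP-D3(BJ)/def2-SVP raises the barrier, counted from the separated molecules, by 6.2 kcal/mol; both barriers are in electronic energy in the gas phase.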